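The reactant end of the path holds `CC1=C(C(F)(F)F)[C@]2(C(F)(F)F)C=C[C@H]1OC2=O`, and the whole change as drawn, with labels on the reacting atoms, is `C[C:7]1=[C:1](C(F)(F)F)[C@@:4]2(C(F)(F)F)[C:6](=O)[O:8][C@@H:2]1[CH:3]=[CH:5]2>>O=[C:6]=[O:8].C[c:7]1[cH:2][cH:3][cH:5][c:4](C(F)(F)F)[c:1]1C(F)(F)F`. The step drawn here, read from left to right, is a retro-Diels-Alder loss of carbon dioxide from the bicyclic adduct of a 2-pyrone and an alkyne. In the adduct, C2 and C4 are the bridgeheads, and three bridges join them. One runs through C7 and C1, which share a double bond; a second runs through C3 and C5, which share a double bond as well; the third is the ester bridge, with the carbonyl carbon C6 bonded to C4 and the ring oxygen O8 bonded to C2. C7 carries a methyl group, C1 and C4 each carry a trifluoromethyl group, and C2, C3 and C5 each carry a hydrogen.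

Two bonds must break, C4-C6 and C2-O8. Their loss frees the ester bridge as carbon dioxide, `O=[C:6]=[O:8]`, in which O8-C6 rises to a double bond. The two remaining bridges stay joined at C2 and C4 as the carbon ring of `C[c:7]1[cH:2][cH:3][cH:5][c:4](C(F)(F)F)[c:1]1C(F)(F)F`, with the methyl group on C7 and the trifluoromethyl groups on C1 and C4. In that ring, C4-C5, C4-C1, C3-C2 and C2-C7, all drawn single in the adduct, stand as ring bonds beside C5-C3 and C1-C7.

The drawing leaves open how the energy runs along the way and where its highest point comes. Energies are given in electronic energy at B3LYP-D3(BJ)/def2-SVP in the gas phase, unless something else is named, and a barrier is counted from the minimum at the reactant end of the path. The bond orders are of Wiberg's kind, in the IAO basis and the charges are IAO charges. The path has a single stage.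

Attention goes to C4-C6 and C2-O8, the two bonds drawn as breaking: at 3% of the stretch of the path in which the bonds change the electronic energy at B3LYP-D3(BJ)/def2-SVP in the gas phase is 4.4 kcal/mol above the minimum at the reactant end of the path, with C4-C6 at 1.61 Å (bond order 0.84), C2-O8 at 1.57 Å (0.83).

Where does the transition state lie? The transition state comes at 37% of the stretch of the path in which the bonds change. How high does the step reach in energy? The step has a barrier of 16.9 kcal/mol in electronic energy above the minimum at the reactant end of the path at B3LYP-D3(BJ)/def2-SVP in the gas phase. Beside it stands a barrier of 21.8 kcal/mol in electronic energy above the minimum at the reactant end of the path at ωB97M-V/def2-TZVP//B3LYP-D3(BJ)/def2-SVP in the gas phase. How far have the two breaking bonds come at that saddle point? The two breaking bonds have made 42% of their change in bond order at the transition state, on average: by that measure (under 40% early, over 60% late) it is central; where it lies on the way, in per cent of the stretch, is another measure.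

Beyond the saddle point, C4-C6 and C2-O8 are again the bonds to read: at 52% of the stretch of the path in which the bonds change the electronic energy at B3LYP-D3(BJ)/def2-SVP in the gas phase is 13.2 kcal/mol above the minimum at the reactant end of the path, with C4-C6 at 1.96 Å (bond order 0.40), C2-O8 at 2.01 Å (0.26). At 52% of that stretch the path is not yet at its end: the energy there lies 65.4 kcal/mol above the minimum at the product end of the path. The step has a reaction energy of -52.2 kcal/mol in electronic energy between the minima at the two ends of the path at B3LYP-D3(BJ)/def2-SVP in the gas phase.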